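Let us begin with what the forecaster could see, and what not. It has the structures, the bonds that change, the level and the medium in front of it, and it has no number from the calculation. So we put on the board what it has: `Cl/[CH:2]=[CH:9]\[CH:5]=[CH2:4].O=[N+]([O-])[C:1]#[C:8]C(F)(F)F>>O=[N+]([O-])[C:1]1=[C:8](C(F)(F)F)[CH2:4][CH:5]=[CH:9][C@H:2]1Cl`.

The step drawn here, read from left to right, is a Diels-Alder reaction with an alkyne as the dienophile.

Partner A is `[CH2:4]=[CH:5]/[CH:9]=[CH:2]\Cl`, which bears C2, C4, C5 and C9, and partner B is `O=[N+]([O-])[C:1]#[C:8]C(F)(F)F`, which bears C1 and C8. Reading the drawing, C2 carries the chlorine and C4 is the methylene end of the diene. On the other molecule, C1 carries the nitro group and C8 carries the trifluoromethyl group. Two bonds form, C4-C8 and C2-C1, and a ring of six atoms closes. C5-C9 rises to a double bond, C4-C5 and C9-C2 drop to single bonds, and C8-C1 drops from a triple to a double bond.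

Now the reasoning from those structures. The forecaster reasoned that the nitro group and the trifluoromethyl group would pull electron density hard out of the triple bond. It reasoned that the diene would then act as the nucleophilic partner. The forecaster expected a nucleophile to seek out C8, and it judged that C4 would carry the larger share of the nucleophilic character. C4-C8 should therefore be the tighter contact at the transition state, and C2-C1 should stay noticeably longer. For the height of the barrier, the forecaster expected a triple bond to be somewhat reluctant as a dienophile, but it reasoned that the two groups would bring the barrier well below that of an unactivated case. The forecaster concluded that the forming bonds would still be long and the pi systems only mildly distorted, so it judged the transition state to be early.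

Now we open the calculation. The path runs in one stage.

We start at the methylene end, where the optimised structure has C4-C8 at 2.23 Å at the transition state, against C4-C8 at 1.50 Å at the product end of the path.

The blind forecast of 2.05 Å for C4-C8 at the transition state came out 0.18 Å too short.

At the carbon bearing the chlorine we read C2-C1 at 2.50 Å, against C2-C1 at 1.49 Å at the product end of the path.

The blind forecast of 2.55 Å for C2-C1 at the transition state came out 0.05 Å too long, which counts as a hit.

Lengths are one ruler, and bonding is another. The bond orders are of Wiberg's kind, in the IAO basis and the charges are IAO charges, at B3LYP-D3(BJ)/def2-SVP. The same two contacts show C4-C8 with a bond order of 0.31 at the transition state and C2-C1 with a bond order of 0.18. Along the diene backbone we find C4-C5 with a bond order of 1.54, C5-C9 with a bond order of 1.31 and C9-C2 with a bond order of 1.57. The old triple bond stands as C8-C1 with a bond order of 2.40.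

How far have the new bonds come? C4-C8 has covered 30% of the way to its product bond order, and C2-C1 has covered 18% of the way to its product bond order. The two forming bonds have made 24% of their change in bond order on average.

The blind forecast that the transition state would be early holds: the transition state is early.

Let us look next at the frontier orbitals of the separate molecules. Partner A has the HOMO of partner A at -6.4 eV at B3LYP-D3(BJ)/def2-SVP, and partner B has the LUMO of partner B at -3.7 eV at B3LYP-D3(BJ)/def2-SVP. The gap from the HOMO of partner B to the LUMO of partner A at B3LYP-D3(BJ)/def2-SVP, 7.6 eV, is larger than the gap from the HOMO of partner A to the LUMO of partner B at B3LYP-D3(BJ)/def2-SVP, 2.7 eV. At the saddle point, partner A has given up 0.24 e of charge at the transition state, and partner B has taken up 0.24 e of charge at the transition state.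

Now we come to energies. Unless something else is named, barriers are counted from the separated molecules and given in electronic energy, in the gas phase, at ωB97M-V/def2-TZVP//B3LYP-D3(BJ)/def2-SVP. From end to end, the calculation gives a reaction energy of -83.5 kcal/mol between the separate, relaxed molecules of the two sides, in electronic energy at ωB97M-V/def2-TZVP//B3LYP-D3(BJ)/def2-SVP in the gas phase.

What does it cost to bring the partners into their saddle-point shapes? Partner A pays an electronic distortion energy of partner A of 15.0 kcal/mol at B3LYP-D3(BJ)/def2-SVP in the gas phase.

Partner B pays an electronic distortion energy of partner B of 13.4 kcal/mol at B3LYP-D3(BJ)/def2-SVP in the gas phase.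

Against these costs we write an electronic interaction energy of -19.5 kcal/mol between the two distorted partners at the transition state at B3LYP-D3(BJ)/def2-SVP in the gas phase.

One figure for the climb is an 8.8 kcal/mol barrier above the separated molecules, in electronic energy at B3LYP-D3(BJ)/def2-SVP in the gas phase.

Our reference figure for the climb is a 15.4 kcal/mol barrier above the separated molecules, in electronic energy at ωB97M-V/def2-TZVP//B3LYP-D3(BJ)/def2-SVP in the gas phase.

The blind forecast of 13.0 kcal/mol for the barrier in electronic energy above the separated molecules at ωB97M-V/def2-TZVP//B3LYP-D3(BJ)/def2-SVP in the gas phase came out 2.4 kcal/mol too low.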